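What happens, bond by bond, when these two molecules react to give one ring?

Let us begin at the reactant end of the path and read the drawing atom by atom. Here is the reaction with its labels: `C/[N+:4]([CH2-:5])=[CH:2]\C.C[C:8](C)=[CH:7]OC(F)(F)F>>C[N:4]1[CH2:5][C@H:7](OC(F)(F)F)[C:8](C)(C)[C@@H:2]1C`. As drawn, from left to right, this step is a 1,3-dipolar cycloaddition of an azomethine ylide to an alkene.

In the first partner, `C/[N+:4]([CH2-:5])=[CH:2]\C`, N4 carries a formal positive charge and a methyl group. It is joined by a double bond to C2, which bears a methyl group and one hydrogen, and by a single bond to C5, a methylene end with a formal negative charge. In the second partner, `C[C:8](C)=[CH:7]OC(F)(F)F`, C7 and C8 are joined by a double bond. C8 bears two methyl groups; C7 bears one hydrogen and the trifluoromethoxy group, attached through its oxygen.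

Now read the product, `C[N:4]1[CH2:5][C@H:7](OC(F)(F)F)[C:8](C)(C)[C@@H:2]1C`. C2 is bonded to C8 and C5 to C7, so a ring closes, made of N4, C5, C7, C8 and C2, five atoms in all. Two bonds form, C2-C8 and C5-C7, and each joins a carbon of the first partner to a carbon of the second. C2-N4 drops to a single bond, and C8-C7 drops to a single bond too. The formal charges on N4 and C5 are gone in the product as drawn.

Two conventions help us read what comes next. The bond orders are of Wiberg's kind, in the IAO basis. Also, unless the sentence names something else, read every energy as electronic energy at B3LYP-D3(BJ)/def2-SVP in the gas phase and every barrier as measured from the complex of the two partners.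

The path has a single stage. Its transition state is of the endo kind, with the trifluoromethoxy group as the reference group, and there the reacting atoms form a ring of five atoms.

Where on the path does the transition state lie? The transition state comes at 34% of the stretch of the path in which the bonds change.

How far have the bond changes come there? Judged by how far the bond changes have come at the transition state, 22% on average (under 40% early, over 60% late), the transition state is early; the per cent of the stretch says where it lies on the way, which is another measure.

Now look at the atom pairs that will be bonded, C2 with C8 and C5 with C7. Once 34% of the stretch of the path in which the bonds change lies behind, the electronic energy at B3LYP-D3(BJ)/def2-SVP in the gas phase has come to 4.6 kcal/mol above the complex of the two partners; C2-C8 measures 2.59 Å (bond order 0.20), C5-C7 measures 2.42 Å (0.24).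

How high is the climb to the transition state? The climb comes out as a barrier that comes to 4.6 kcal/mol in electronic energy above the complex of the two partners at B3LYP-D3(BJ)/def2-SVP in the gas phase. Beside it stands a barrier that comes to 5.7 kcal/mol in electronic energy above the complex of the two partners at ωB97M-V/def2-TZVP//B3LYP-D3(BJ)/def2-SVP in the gas phase.

Then turn back to C2-C8 and C5-C7. Once 75% of the stretch of the path in which the bonds change lies behind, the electronic energy at B3LYP-D3(BJ)/def2-SVP in the gas phase has come to 19.6 kcal/mol below the complex of the two partners; C2-C8 measures 2.12 Å (bond order 0.69), C5-C7 measures 1.83 Å (0.82).

The point at 75% of that stretch is not the path's end: its energy stands 37.0 kcal/mol above the minimum at the product end of the path. The calculation gives a -56.6 kcal/mol reaction energy in electronic energy between the minima at the two ends of the path at B3LYP-D3(BJ)/def2-SVP in the gas phase. For steps of this kind the more reliable ωB97M-V/def2-TZVP puts the reaction energy about 9 kcal/mol lower than B3LYP-D3(BJ)/def2-SVP does, which would make it about -66 kcal/mol for this step.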